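`C[C:3]1=[CH:4][CH:6]=[CH:7]C1.FC(F)[CH:1]=[O:2]>>C[C@:3]12C[C@H:7]([CH:6]=[CH:4]1)[O:2][C@H:1]2C(F)F`

`C[C:3]1=[CH:4][CH:6]=[CH:7]C1.CC(=O)OC[CH:1]=[O:2]>>CC(=O)OC[C@@H:1]1[C@:3]2(C)C[C@@H:7]([CH:6]=[CH:4]2)[O:2]1`

Taken from left to right as drawn, each of the two reactions is a hetero-Diels-Alder reaction of a diene with a heterodienophile.

One group is swapped between the two drawings: the difluoromethyl member carries a difluoromethyl group on C1, and the acetoxymethyl member carries an acetoxymethyl group on C1. The left-hand side of each reaction holds two molecules. One of them is common to both members: a methylcyclopentadiene, a five-membered carbon ring with double bonds C3-C4 and C6-C7, a methyl group on C3 and a ring methylene between C3 and C7. The other is an aldehyde with its carbonyl group at C1-O2. The right-hand side of each reaction holds one bicyclic molecule. The new bonds C3-C1 and C7-O2 form, and a six-membered ring of C1, O2, C7, C6, C4 and C3 closes, bridged by the methylene. C3-C4, C6-C7 and C1-O2 each drops to a single bond, and C4-C6 rises to a double bond. On the left-hand side, the changed group sits directly on C1, the carbonyl carbon, an atom whose bonds change. On the right-hand side it sits on the same atom, now a ring carbon bonded to C3 and O2.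

Reaction energies are ranked with their signs, the more negative being the lower, and not ranked at 1.0 kcal/mol or less apart; right-hand side less left-hand side, taken between the separate, relaxed molecules of the two sides: that is either member's reaction energy; the structures of reactants and products were optimised once, at B3LYP-D3(BJ)/def2-SVP, and both levels use them; the reaction energies compared are electronic ones, for the gas phase.

At B3LYP/def2-SVP, -9.5 kcal/mol is computed as the reaction energy of the difluoromethyl member, -2.1 kcal/mol as that of the acetoxymethyl member, so that the difluoromethyl member lies 7.4 kcal/mol lower.

At B3LYP-D3(BJ)/def2-SVP the difluoromethyl member shows a reaction energy of -17.1 kcal/mol, the acetoxymethyl member one of -10.5 kcal/mol, so that the difluoromethyl member lies 6.6 kcal/mol lower.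

Run the acetoxymethyl member's reaction forwards and the difluoromethyl member's backwards, on paper: the energy of that exchange is the acetoxymethyl member's reaction energy less the difluoromethyl member's.

The difluoromethyl member's reaction energy shifts by -7.6 kcal/mol between B3LYP/def2-SVP and B3LYP-D3(BJ)/def2-SVP; the acetoxymethyl member's shifts by -8.4 kcal/mol; with its sign, the difference is +7.4 kcal/mol before and +6.6 kcal/mol after the change, 0.8 kcal/mol apart.

Within the class (1,499 counted pairs from 1,358 reactions), 0.4 kcal/mol is the median size of a difference's change, 6.8 kcal/mol that of a reaction energy's shift; in eight pairs out of ten the change is 1.3 kcal/mol or less; a lower member can be named at B3LYP/def2-SVP in 1,148 pairs: at B3LYP-D3(BJ)/def2-SVP the same member is lower in 1,013, the other in 6, and the call is too close in 129; this pair was itself counted for the class.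

For one more pair from the class, the difference at B3LYP/def2-SVP is kept as the estimate at B3LYP-D3(BJ)/def2-SVP, with 1.3 kcal/mol either way covering eight cases out of ten; the lower member stays the lower in 1,013 of 1,148 pairs that can be ranked; one reaction energy alone shifts by 6.8 kcal/mol in the median, at least double the 0.4 kcal/mol of a difference; what is measured is the change of level, not the error of either level.

For this pair the rule is off by 0.8 kcal/mol, a miss within the 1.3 kcal/mol that covers eight pairs in ten; at B3LYP/def2-SVP as at B3LYP-D3(BJ)/def2-SVP, the lower reaction energy belongs to the difluoromethyl member.

How often such an estimate holds was counted on some computed cases of the class; for further cases it may hold less often.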